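In `C[C@H:5](OC(F)(F)F)[C:8](=O)[CH:4]=[N+:7]=[N-:6]>>C[C@H:5](OC(F)(F)F)[CH:4]=[C:8]=O.[N:7]#[N:6]`, a methyl group, a trifluoromethoxy group and one hydrogen sit on C5, and the fourth bond of C5 runs to the carbonyl carbon C8. The trifluoromethoxy group is attached through its oxygen; C5 carries three different groups besides its one hydrogen, and it is the one stereocentre of the molecule. C8 bears the carbonyl oxygen and a single bond to C4. C4 carries one hydrogen and the diazo group: a double bond joins it to N7, which holds the formal positive charge, and a second double bond joins N7 to the terminal N6, which holds the formal negative charge. The molecule is neutral overall. As drawn, from left to right, this step is a Wolff rearrangement. The drawing has one molecule on the left and two on the right. The C4-N7 bond breaks, and N7 and N6 leave as dinitrogen, `[N:7]#[N:6]`, where N7-N6 rises to a triple bond and neither atom holds a formal charge. The C5-C8 bond breaks and the new C5-C4 bond forms, which places the substituted carbon C5 on C4. In the organic product, `C[C@@H:5]([CH:4]=[C:8]=O)OC(F)(F)F`, C8-C4 has risen to a double bond: C4 bears its hydrogen, C5 and this double bond, and C8 bears this double bond and the double bond to oxygen. In the labelled drawing C5 keeps its stereo mark, with C4 written where C8 stood. Counted from the reactant at its lowest located minimum: electronic energies, gas phase, geometries from B3LYP-D3(BJ)/def2-SVP throughout. The barrier of this step: 48.8 kcal/mol at B3LYP-D3(BJ)/def2-SVP; 40.0 kcal/mol at ωB97M-V/def2-TZVP; the move, -8.8 kcal/mol. Of its class 101 steps are computed alike: for them that move has a median of -10.2 kcal/mol, and eight of ten lie between -11.1 kcal/mol and -8.2 kcal/mol: this step lies inside that span. Add the class's median to a barrier at B3LYP-D3(BJ)/def2-SVP: in eight of ten or more of these steps the sum lay within 2.0 kcal/mol of the barrier at ωB97M-V/def2-TZVP; on a next step of the class allow for as much. For this step the sum is 38.6 kcal/mol and the barrier at ωB97M-V/def2-TZVP 40.0 kcal/mol: 1.4 kcal/mol apart, within the allowance; with nothing added the two barriers lie 8.8 kcal/mol apart; this step is itself among the 101 steps counted.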